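The question is which bonds change in `O=[CH:9][CH:5]=[C:3](O)O>>O=[C:9]=[CH:5][CH:3](O)O`, where the transition state lies on the path, and how high the barrier is.

Start with the groups on the reacting atoms. C9 carries a doubly bonded oxygen and the hydrogen H9, so it is the carbon of an aldehyde group. Its neighbour C5 carries one hydrogen of its own and is joined by a double bond to C3. C3 carries two hydroxyl groups and no hydrogen. On the product side, C9 keeps its oxygen and has a double bond to C5, which gives a cumulated arrangement of oxygen, C9 and C5. C3 now bears the former H9 as well as both hydroxyl groups, and it is a saturated carbon.

Reading the two drawings against each other gives the changes. C3-H9 forms and C9-H9 breaks. C9-C5 rises to a double bond and C3-C5 drops to a single bond. The reacting atoms form a ring of four atoms at the transition state, with H9 passing from one end of the three-carbon chain to the other.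

From the structures one would expect a single transition state with H9 bridging C9 and C3. The forecaster reasoned that the double bonds would simply slide by one position, so the path should run in one stage. The forecaster judged that no intermediate would form.

For the height of the barrier, the forecaster reasoned that H9 would have to squeeze across the four-atom ring and that the orbital phases of the three-carbon unit would not favour the shift. It thought that the hydroxyl groups on C3 would help H9 arrive and that the oxygen on C9 would help H9 leave, but it judged that these aids would take off only part of the cost. The forecaster concluded that the intrinsic cost of the shift would set the barrier.

The forecaster reasoned that the step would give up the conjugated arrangement of aldehyde and enediol for a cumulated double bond, and it concluded that the step should be uphill. An uphill step should put the transition state late, close to the product in character. The forecaster expected C9-H9 to be largely broken while C3-H9 would still be forming, so the breaking bond should change earlier along the path than the forming one.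

Now the path itself, from the reactant end onward. For all that comes next, the level is B3LYP-D3(BJ)/def2-SVP in the gas phase and the energies are given in electronic energy, unless something else is named; a barrier is counted from the minimum at the reactant end of the path. For the two bonds to hydrogen, by bond order is meant the Wiberg bond order in the IAO basis. The blind forecast that the path would run in one stage holds: along the path the bonds change in one stage.

Where does the transition state lie? The transition state comes at 43% of the stretch of the path in which the bonds change. The atom to watch there is H9, with its two bonds to C9 and C3. 43% into the stretch of the path in which the bonds change, the electronic energy at B3LYP-D3(BJ)/def2-SVP in the gas phase stands at 58.5 kcal/mol above the minimum at the reactant end of the path; C3-H9 is 1.60 Å long (bond order 0.32), C9-H9 is 1.37 Å long (0.49).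

How high is the climb? The climb comes out as a barrier in electronic energy above the minimum at the reactant end of the path at B3LYP-D3(BJ)/def2-SVP in the gas phase that comes to 58.5 kcal/mol. Beside it stands a barrier in electronic energy above the minimum at the reactant end of the path at ωB97M-V/def2-TZVP//B3LYP-D3(BJ)/def2-SVP in the gas phase that comes to 59.2 kcal/mol. The blind forecast of 66.0 kcal/mol for the barrier in electronic energy above the minimum at the reactant end of the path at B3LYP-D3(BJ)/def2-SVP in the gas phase lies 7.5 kcal/mol over the calculated value.

As to the place of the saddle point, the blind forecast that the transition state would be late does not hold: judged by how far the bond changes have come, the transition state is early.

Do the two bonds to hydrogen change together or one after the other? C9-H9 reaches half of its change at 47% of the stretch of the path in which the bonds change. C3-H9 reaches half of its change at 53% of that stretch. The blind forecast that C9-H9 would change before C3-H9 along the path has the numbers leaning in its favour: they put C9-H9 ahead, though not by enough on every measure for a firm call.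

The next place to look at H9 is the close of the stretch. 100% into the stretch of the path in which the bonds change, the electronic energy at B3LYP-D3(BJ)/def2-SVP in the gas phase stands at 33.4 kcal/mol above the minimum at the reactant end of the path; C3-H9 is 1.14 Å long (bond order 0.86), C9-H9 is 1.93 Å long (0.03). The point at 100% of that stretch is not the path's end: its energy stands 17.2 kcal/mol above the minimum at the product end of the path. The calculation gives a reaction energy in electronic energy between the minima at the two ends of the path at B3LYP-D3(BJ)/def2-SVP in the gas phase that comes to 16.2 kcal/mol.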